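Start with what you can read off the drawing, group by group: `C[C:6](=[O:4])[N:7](C(F)(F)F)[Si:1](C)(C)C>>C/[C:6]([O:4][Si:1](C)(C)C)=[N:7]\C(F)(F)F`. What sits on the silicon? Si1 carries three methyl groups, and its fourth bond, on the left side, goes to N7. And what sits on that nitrogen? N7 bears a trifluoromethyl group, and its third bond goes to C6. Now look at C6, the atom next to N7. It carries a methyl group, it is joined to N7 by a single bond, and it is joined to O4 by a double bond. O4 has C6 as its one neighbour on the left side. The left-hand molecule is an amide, and you see the trimethylsilyl group and the trifluoromethyl group side by side on its nitrogen.

As drawn, from left to right, this step is a 1,3-shift of a silyl group from nitrogen to oxygen.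

Now go through the right-hand side with the same care. Count the atoms and you find the same set: one molecule on the left, one molecule on the right. What has moved? Si1 is now bonded to O4, and N7 has a trifluoromethyl group and C6 as its two neighbours. Si1-O4 forms and Si1-N7 breaks. That makes one bond formed and one bond broken. C6 stands between the two atoms that trade the silicon. Then what happens at C6 itself? N7-C6 rises to a double bond, and C6-O4 drops to a single bond. The right-hand molecule is a silyl imidate. You can also tick off what stays as it was: Si1 keeps its three methyl groups, C6 keeps its methyl group, and N7 keeps its trifluoromethyl group.

You now have the whole change in front of you, from the structures alone. A path runs from the saddle point down to both of these ends. What is left to ask? How far have the forming and the breaking bond come at the saddle point, where does this step stand among steps of its own class, and how does that go with the reaction energy?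

Energies are electronic, at B3LYP-D3(BJ)/def2-SVP in the gas phase, counted from the minimum at the reactant end of the path; how far a bond has come means the share made of its change in Wiberg bond order between the path's two ends. 15.3 kcal/mol is the barrier, -1.5 kcal/mol the reaction energy. The saddle point in numbers: Si1-O4 2.07 Å (bond order 0.35) and Si1-N7 2.08 Å (bond order 0.43). 45%: so far, on the mean, the two forming and breaking bonds have come at the saddle point; over 46 steps of the class, computed alike, the median is 51%, and the middle eight tenths run from 48% to 55%: this step lies under the lower end of that span. Up to a reaction energy of +9.2 kcal/mol, their median, these steps make up the less uphill half, with saddle points at a median of 49%; the other half at 53%: in this class the bonds have come less far at the saddle points of the less uphill steps; this step is of the less uphill half. Beside two other classes computed alike, from the most downhill on, each with its median reaction energy and the median of how far the bonds have come at its saddle points: an epoxidation of an alkene by a peracid (the Prilezhaev reaction), 120 steps: -52.6 kcal/mol, 28%; a [2+2] cycloaddition of two ketenes to a 4-alkylidene beta-lactone (the diketene type), 251 steps: -30.8 kcal/mol, 33%; this step's class, 46 steps: +9.2 kcal/mol, 51%.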